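Which bonds change in `C1[C@@H]2[C@H]3[C@@H:1]([N:6]2[CH3:7])[C@@H:2]13>>C1[C@@H]2[C@@H]([CH:1]=[N+:6]2[CH2-:7])[CH2:2]1`, and how far and which way is the barrier of this step corrected? The bonds change in a ring of five atoms at the saddle point: C1, N6, C7, H7 and C2. The class of this step gathers steps that start from one molecule, drawn from two public data sets and recomputed at one level, in each of which, as here, a carbon-hydrogen bond forms, a carbon-carbon bond breaks, a carbon-hydrogen bond breaks and a carbon-nitrogen single bond becomes a double bond. The class takes in which changing bonds share an atom and leaves out all else in a structure; in size the members go up to 9 non-hydrogen atoms. The reactant `[CH3:7][N:6]1[C@H:1]2[C@H:2]3C[C@@H]1[C@H]32` is a neutral tricyclic amine whose skeleton holds five carbons and N6. C1, C2 and an unlabelled methine carbon make up a three-membered ring, with C1-C2 as one of its sides. C1 bears one hydrogen and is also bonded to N6. C2 bears one hydrogen and is also bonded to the methylene carbon of the skeleton. N6 is a tertiary amine nitrogen, bonded to C1, to a second methine carbon and to C7. C7 is a methyl carbon, and H7 is one of its three hydrogens. In the step C7-H7 breaks, C2-H7 forms, C1-C2 breaks, and N6-C1 rises to a double bond. The product `[CH2-:7][N+:6]1=[CH:1][C@H]2[CH2:2]C[C@H]21` has a new double bond from N6 to C1 inside a four-membered ring, with one hydrogen on C1. N6 bears a formal positive charge, C7 is a methylene end with a formal negative charge, and C2, which holds the former H7 beside its own hydrogen, is a ring methylene carbon. Measured from the minimum at the reactant end of the path, the two barriers share one level, B3LYP-D3(BJ)/def2-SVP, which also gave geometries and harmonic frequencies; the gas counts as ideal, 1 atm, 298.15 K; in this class one molecule passes through the saddle point. From electronic to Gibbs free energy a barrier adds three changes: zero-point energy, thermal enthalpy, and entropy times minus the temperature. -3.7 kcal/mol: that is the correction of this step, whose barrier is 65.6 kcal/mol in electronic energy and 61.9 kcal/mol in free energy. Four in five of 38 counted steps of the class show a correction from -7.3 kcal/mol to -3.7 kcal/mol, median -5.9 kcal/mol; this step's correction lies at the upper end of that range. Taking 5.9 kcal/mol off the electronic barrier of each of these steps gave the one in free energy to within 2.2 kcal/mol in at least four cases in five: the margin to keep. Applied here the rule yields 59.7 kcal/mol, the calculation 61.9 kcal/mol; that leaves 2.2 kcal/mol, which is inside the margin.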